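Exam question: for `C1CC1[N+:4](=[CH2:7])[O-:3].C[C:5](C)=[CH:6]C(=O)C(F)(F)F>>C[C:5]1(C)[CH2:7][N:4](C2CC2)[O:3][C@@H:6]1C(=O)C(F)(F)F`, how high is the barrier at each of five levels of theory, and how far does each value stand from that of the level at which the geometries were found?

Two bonds have to be made, C7-C5 and O3-C6. C7-N4 drops to a single bond, and C5-C6 drops to a single bond. In the drawn reactants, N4 bears the formal positive charge and the cyclopropyl ring, O3 bears the formal negative charge, and C7 is a methylene end. C5 carries two methyl groups, and C6 carries one hydrogen and the trifluoroacetyl group.

As drawn, from left to right, this step is a 1,3-dipolar cycloaddition of a nitrone to an alkene.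

The saddle point and the minima on both sides were optimised at B3LYP-D3(BJ)/def2-SVP in the gas phase, and every other level is a single point on those geometries. At the saddle point the reacting atoms form a ring of five atoms, with the exo shape and the s-cis carbonyl group on C6. What barrier does each level give, what reaction energy, and what shift separates each barrier from the starting value?

Unless the sentence names something else, read every energy as electronic energy at B3LYP-D3(BJ)/def2-SVP in the gas phase and every barrier as measured from the separated molecules. The step starts from a barrier of 5.1 kcal/mol in electronic energy above the separated molecules at B3LYP-D3(BJ)/def2-SVP in the gas phase. The first single point gives the step a barrier of 14.6 kcal/mol in electronic energy above the separated molecules at B3LYP/6-31G(d)//B3LYP-D3(BJ)/def2-SVP in the gas phase. The second brings a barrier of 5.1 kcal/mol in electronic energy above the separated molecules at B3LYP-D3(BJ)/6-31G(d)//B3LYP-D3(BJ)/def2-SVP in the gas phase. The third yields a barrier of 10.7 kcal/mol in electronic energy above the separated molecules at B3LYP-D3(BJ)/def2-TZVP//B3LYP-D3(BJ)/def2-SVP in the gas phase. The fourth assigns the same saddle point a barrier of 9.6 kcal/mol in electronic energy above the separated molecules at M06-2X/6-311+G(d,p)//B3LYP-D3(BJ)/def2-SVP in the gas phase.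

Now the reaction energies, in the same order. The closed product stands at a reaction energy of -23.6 kcal/mol in electronic energy between the separate, relaxed molecules of the two sides at B3LYP-D3(BJ)/def2-SVP in the gas phase. The first single point has a reaction energy of -16.2 kcal/mol in electronic energy between the separate, relaxed molecules of the two sides at B3LYP/6-31G(d)//B3LYP-D3(BJ)/def2-SVP in the gas phase. The second has a reaction energy of -24.8 kcal/mol in electronic energy between the separate, relaxed molecules of the two sides at B3LYP-D3(BJ)/6-31G(d)//B3LYP-D3(BJ)/def2-SVP in the gas phase. The third comes to a reaction energy of -15.7 kcal/mol in electronic energy between the separate, relaxed molecules of the two sides at B3LYP-D3(BJ)/def2-TZVP//B3LYP-D3(BJ)/def2-SVP in the gas phase. The fourth comes to a reaction energy of -28.7 kcal/mol in electronic energy between the separate, relaxed molecules of the two sides at M06-2X/6-311+G(d,p)//B3LYP-D3(BJ)/def2-SVP in the gas phase.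

How large is each shift of the barrier against the geometry's own level? Taking the single points in turn, in electronic energy in the gas phase, the change from B3LYP-D3(BJ)/def2-SVP to B3LYP/6-31G(d)//B3LYP-D3(BJ)/def2-SVP raises the barrier, counted from the separated molecules, by 9.5 kcal/mol. For the second, in electronic energy in the gas phase, the change from B3LYP-D3(BJ)/def2-SVP to B3LYP-D3(BJ)/6-31G(d)//B3LYP-D3(BJ)/def2-SVP moves the barrier, counted from the separated molecules, by 0.0 kcal/mol: the two values count as about the same. For the third, in electronic energy in the gas phase, the change from B3LYP-D3(BJ)/def2-SVP to B3LYP-D3(BJ)/def2-TZVP//B3LYP-D3(BJ)/def2-SVP raises the barrier, counted from the separated molecules, by 5.6 kcal/mol. Finally, in electronic energy in the gas phase, the change from B3LYP-D3(BJ)/def2-SVP to M06-2X/6-311+G(d,p)//B3LYP-D3(BJ)/def2-SVP raises the barrier, counted from the separated molecules, by 4.5 kcal/mol.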